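In `C/[N+:1]([CH2-:4])=[CH:8]/C#N` a cyano group and one hydrogen sit on C8, a methyl group sits on the neighbouring N1, which bears the formal positive charge, and C4 is a methylene end with the formal negative charge. In `CO[CH:6]=[CH2:5]` a methoxy group and one hydrogen sit on C6, and C5 is a methylene end. The product side is the one molecule `CO[C@H:6]1[CH2:4][N:1](C)[C@H:8](C#N)[CH2:5]1`. As drawn, from left to right, this step is a 1,3-dipolar cycloaddition of an azomethine ylide to an alkene. Two bonds form: C8-C5 joins the cyano-bearing carbon to the methylene end of the alkene, and C4-C6 joins the methylene end of the ylide to the methoxy-bearing carbon. C5-C6 drops to a single bond. The double bond drawn between the nitrogen and the cyano-bearing carbon of the ylide is a single bond on the product side, and the product carries no formal charge. The new ring of the product has five members, four carbons and one nitrogen. C6 and C8 are drawn with defined stereochemistry in the product. Electronic energies in the gas phase are used throughout; by reaction energy is meant the difference between the separate, relaxed molecules of the two sides; both levels are run on one set of geometries, from B3LYP-D3(BJ)/def2-SVP. For this step the calculation gives a reaction energy of -46.5 kcal/mol at B3LYP/def2-SVP and of -52.9 kcal/mol at B3LYP-D3(BJ)/def2-SVP: the reaction energy shifts by -6.4 kcal/mol. Among the 449 steps counted for this class, the median shift is -8.0 kcal/mol and eight of ten fall between -9.3 kcal/mol and -6.5 kcal/mol; this step, one of those counted, lies over that span. As to a further step of the class, the reaction energy at B3LYP-D3(BJ)/def2-SVP is estimated as the one at B3LYP/def2-SVP less 8.0 kcal/mol; the margin is 1.5 kcal/mol, that span's farthest reach from its median; the margin tells how well the one level can stand in for the other in this class, not how accurate either is. Worked on this step, -46.5 kcal/mol less 8.0 kcal/mol makes -54.5 kcal/mol, where B3LYP-D3(BJ)/def2-SVP gives -52.9 kcal/mol; the difference, 1.6 kcal/mol, is outside the margin.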